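`C[Si:8](C)(C)[C:6](C1CCCC1)=[O:2]`

Study notes, one step, written so I can redo it cold. On C6 as drawn sit three things: the trimethylsilyl group through Si8, the cyclopentyl ring, and O2 on a double bond. Besides C6, Si8 carries three methyl groups, and O2 is bound to C6 alone. The reaction as drawn: `C[Si:8](C)(C)[C:6](C1CCCC1)=[O:2]>>C[Si:8](C)(C)[O:2][C:6]C1CCCC1`. Reading the two sides, Si8-O2 forms and Si8-C6 breaks, while C6-O2 drops to a single bond. On the right, C6 is bound to O2 and the ring and to nothing else. The cyclopentyl ring and the methyl groups stay as they are on both sides. The step drawn here, read from left to right, is a 1,2-shift of silicon from carbon to oxygen in an acylsilane.

What would one expect from these structures alone? The forecaster reasoned that the silicon-oxygen bond would be strong but the carbene at C6 would be a high-energy species. The product should then lie above the reactant. The forecaster concluded that the transition state would resemble the product and sit late. Silicon would have to lean over the carbon-oxygen bond. The forecaster expected Si8-C6 to stretch first and to change before Si8-O2. Si8-O2 would then complete mostly near and after the saddle. The forecaster expected one concerted stage through one bridged transition state, with no intermediate and no shoulder. It guessed a value for the barrier as well.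

Now along the path, with the conventions written down once. Barriers are counted from the minimum at the reactant end of the path; unless something else is named they are given in electronic energy, in the gas phase, at B3LYP-D3(BJ)/def2-SVP. For the bonds, the bond orders are of Wiberg's kind, in the IAO basis and the charges are IAO charges. Take the two bonds at silicon, Si8-O2 and Si8-C6. 26% into the stretch of the path in which the bonds change, the electronic energy at B3LYP-D3(BJ)/def2-SVP in the gas phase stands at 35.7 kcal/mol above the minimum at the reactant end of the path; Si8-O2 is 1.95 Å long (bond order 0.32), Si8-C6 is 1.99 Å long (0.59).

Where does the transition state lie? The transition state comes at 37% of the stretch of the path in which the bonds change. The blind forecast that the transition state would be late does not hold: the two forming and breaking bonds have made 53% of their change in bond order at the transition state, on average: by that measure (under 40% early, over 60% late) it is central; where it lies on the way, in per cent of the stretch, is another measure.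

How high is the saddle? The calculation gives a barrier in electronic energy above the minimum at the reactant end of the path at ωB97M-V/def2-TZVP//B3LYP-D3(BJ)/def2-SVP in the gas phase that comes to 29.3 kcal/mol. Beside it stands a barrier in electronic energy above the minimum at the reactant end of the path at B3LYP-D3(BJ)/def2-SVP in the gas phase that comes to 36.3 kcal/mol. The blind forecast of 30.0 kcal/mol for the barrier in electronic energy above the minimum at the reactant end of the path at B3LYP-D3(BJ)/def2-SVP in the gas phase lies 6.3 kcal/mol under the calculated value.

How do Si8-O2 and Si8-C6 go, together or one after the other? The blind forecast that Si8-C6 would change before Si8-O2 along the path stays open: the calculation does not settle it. As for the shape of the path, the forecast that the path would run in one stage holds: the path has a single stage.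

Back to Si8-O2 and Si8-C6. 97% into the stretch of the path in which the bonds change, the electronic energy at B3LYP-D3(BJ)/def2-SVP in the gas phase stands at 31.6 kcal/mol above the minimum at the reactant end of the path; Si8-O2 is 1.76 Å long (bond order 0.62), Si8-C6 is 2.46 Å long (0.09). At 97% of that stretch the path is not yet at its end: the energy there lies 2.1 kcal/mol above the minimum at the product end of the path. The step carries a reaction energy in electronic energy between the minima at the two ends of the path at B3LYP-D3(BJ)/def2-SVP in the gas phase that comes to 29.5 kcal/mol.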